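The reactant `CO/[CH:3]=[CH:8]\[O:9][CH2:5][CH:4]=[CH2:6]` is an open chain. Its enol ether double bond joins C3 and C8; C3 carries a methoxy group and C8 carries the ether oxygen O9. O9 is bound to the methylene carbon C5, which is followed by C4 and the terminal methylene C6 of an allyl group. Neither C5 nor C6 bears anything but hydrogen. In the product `CO[C@@H:3]([CH2:6][CH:4]=[CH2:5])[CH:8]=[O:9]` the methoxy group still sits on C3, which is now a stereocentre bound to C6, and C8 and O9 make up an aldehyde.

Comparing the two drawings gives the bonds that change. C3-C6 forms. O9-C5 breaks. C8-O9 rises to a double bond and C5-C4 rises to a double bond. C3-C8 drops to a single bond and C4-C6 drops to a single bond. The reacting atoms form a ring of six atoms at the transition state, and the calculation describes the chair arrangement of it.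

What would one expect from the structures alone? The forecaster reasoned that the methoxy group on C3 should support positive character on the enol ether part as the link to oxygen loosens, a premise that is probably mistaken, since in such a rearrangement that part usually becomes enolate-like and the allyl part positive. On that premise it expected the barrier to be reduced. It reasoned that the unsubstituted allyl part should add no penalty. As for the sequence, the forecaster thought that the carbon-oxygen bond is the weaker one and that the oxygen lone pairs and the methoxy group should assist its release. It therefore expected O9-C5 to change before C3-C6. The forecaster argued that making a carbonyl group out of an enol ether should release much energy, so the transition state should be early. It pictured both bonds adjusting continuously through one transition state, so the path should run in one stage.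

Two conventions are needed for following the path. For the energies, unless something else is named, an energy here is an electronic energy at B3LYP-D3(BJ)/def2-SVP in the gas phase, and a barrier is counted from the minimum at the reactant end of the path. For the bonds, by bond order is meant the Wiberg bond order in the IAO basis.

The place to begin is the reactant end of the stretch, where the distance between the two carbon termini and the state of the ether link can be inspected side by side: 4% into the stretch of the path in which the bonds change, the electronic energy at B3LYP-D3(BJ)/def2-SVP in the gas phase stands at 10.7 kcal/mol above the minimum at the reactant end of the path; C3-C6 is 2.73 Å long (bond order 0.04), O9-C5 is 1.52 Å long (0.85).

The next thing to look at is the top of the profile. On its location, the transition state lies at 38% of the stretch of the path in which the bonds change. At that place the same two contacts can be inspected again: 38% into the stretch of the path in which the bonds change, the electronic energy at B3LYP-D3(BJ)/def2-SVP in the gas phase stands at 23.1 kcal/mol above the minimum at the reactant end of the path; C3-C6 is 2.45 Å long (bond order 0.25), O9-C5 is 2.00 Å long (0.39). O9-C5 is further along than C3-C6 at the transition state.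

The calculation finds a barrier in electronic energy above the minimum at the reactant end of the path at B3LYP-D3(BJ)/def2-SVP in the gas phase that comes to 23.1 kcal/mol. Beside it stands a barrier in electronic energy above the minimum at the reactant end of the path at ωB97M-V/def2-TZVP//B3LYP-D3(BJ)/def2-SVP in the gas phase that comes to 29.8 kcal/mol. Concerning the height, the blind forecast of 27.0 kcal/mol for the barrier in electronic energy above the minimum at the reactant end of the path at B3LYP-D3(BJ)/def2-SVP in the gas phase came out 3.9 kcal/mol too high.

How are the two bond changes spread over the stretch? For the ether link, O9-C5 is half changed at 33% of the stretch of the path in which the bonds change. For the carbon-carbon contact, C3-C6 is half changed at 60% of that stretch. Turning to the sequence: the blind forecast that O9-C5 would change before C3-C6 along the path holds: along the path O9-C5 changes before C3-C6. The forecast that the transition state would be early does not hold: judged by how far the bond changes have come, the transition state is central. On the form of the path as a whole, the forecast that the path would run in one stage holds: along the path the bonds change in one stage.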